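`CC(=O)OC[C:8]1=[CH:9][C@H:5](C)[S:6](=O)(=O)[CH2:2]1>>CC(=O)OC[C:8](/[CH:9]=[CH:5]/C)=[CH2:2].O=[S:6]=O`

`CC(C)C[C:8]1=[CH:9][C@@H:5](C)[S:6](=O)(=O)[CH2:2]1>>CC(C)C[C:8](/[CH:9]=[CH:5]/C)=[CH2:2].O=[S:6]=O`

The pair shown is made of two reactions of a single class: each time, from left to right as drawn, a cheletropic loss of sulfur dioxide from a 3-sulfolene to a diene.

The change between the two structures is the group on C8: the acetoxymethyl member, drawn first, carries an acetoxymethyl group there, and the isobutyl member carries an isobutyl group. The left-hand side of each reaction is one molecule, a five-membered ring that holds one sulfur atom. The right-hand side is two molecules: sulfur dioxide and an open-chain diene. In both members, C5-S6 breaks and C2-S6 breaks, and with them the ring is gone. S6 has no bond to carbon on the right-hand side. C5-C9 rises to a double bond, C8-C2 rises to a double bond, and C9-C8 drops to a single bond. On the left-hand side, the changed group sits on C8, a ring carbon of the double bond C9-C8. On the right-hand side, it sits on C8 of the diene, the carbon between C9 and the methylene end C2. C8 is thus itself an atom whose bonds change, and C2 and C9 are next to it. On the left-hand side, C5 and S6 are each one atom further off.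

One definition serves both members: right-hand side less left-hand side, taken between the separate, relaxed molecules of the two sides; the four numbers rest on the structures optimised at B3LYP-D3(BJ)/def2-SVP; the reaction energies compared are electronic ones, for the gas phase; a difference of 1.0 kcal/mol or less is too close to call; above that, the lower reaction energy is the more negative or less positive one.

The acetoxymethyl member's reaction energy at B3LYP/def2-SVP amounts to 1.0 kcal/mol, the isobutyl member's to 2.9 kcal/mol: the acetoxymethyl member is lower in reaction energy by 1.9 kcal/mol.

The reaction energies at B3LYP-D3(BJ)/def2-SVP are 8.8 kcal/mol (the acetoxymethyl member) and 11.2 kcal/mol (the isobutyl member), so that the acetoxymethyl member lies 2.4 kcal/mol lower.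

The difference, the isobutyl member's reaction energy less the acetoxymethyl member's, is itself a reaction energy: that of a formal exchange, the isobutyl member's reaction run forwards and the acetoxymethyl member's run backwards.

Putting B3LYP-D3(BJ)/def2-SVP in place of B3LYP/def2-SVP shifts the acetoxymethyl member's reaction energy by +7.8 kcal/mol and the isobutyl member's by +8.3 kcal/mol; the difference was +1.9 kcal/mol and becomes +2.4 kcal/mol: a change of 0.5 kcal/mol.

For 438 counted pairs from 294 reactions of the class, this change of level shifts a reaction energy by 7.8 kcal/mol and the difference within a pair by 0.4 kcal/mol, median sizes; in eight pairs out of ten the difference changes by at most 1.1 kcal/mol; of 334 pairs with a lower member at B3LYP/def2-SVP, that member is still the lower at B3LYP-D3(BJ)/def2-SVP in 312, the other one in none, and the call is too close in 22; this pair was itself counted for the class.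

Looking ahead to the next pair of this class, the difference at B3LYP/def2-SVP serves as the estimate at B3LYP-D3(BJ)/def2-SVP, to within 1.1 kcal/mol eight times out of ten; of the 334 ranked pairs the ranking survives in 312; for a single reaction energy the median shift is 7.8 kcal/mol: at least twice a difference's 0.4 kcal/mol; what is measured is the change of level, not the error of either level.

In this pair the difference changes by 0.5 kcal/mol, within the rule's 1.1 kcal/mol; at B3LYP/def2-SVP as at B3LYP-D3(BJ)/def2-SVP, the lower reaction energy belongs to the acetoxymethyl member.

How often such an estimate holds was counted on some computed cases of the class; for further cases it may hold less often.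

On the same geometries the more reliable ωB97M-V/def2-TZVP gives reaction energies of +17.7 kcal/mol for the acetoxymethyl member and +19.1 kcal/mol for the isobutyl member.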